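The ring of atoms in which the bonds change is assembled from two molecules, as the reaction shows: `C[N:4]=[N+:7]=[N-:5].Clc1ccc([C:1]#[CH:3])cc1>>C[n:4]1[n:7][n:5][c:1](-c2ccc(Cl)cc2)[cH:3]1`. At the saddle point N4, N7, N5, C1 and C3 form a ring of five atoms. In `C[N:4]=[N+:7]=[N-:5]` the three nitrogens make a chain with N7 in the middle, and N4 carries the methyl group. In `[CH:3]#[C:1]c1ccc(Cl)cc1` the triple bond joins C1, which carries the chlorophenyl group, to C3, which carries the hydrogen.

The step drawn here, read from left to right, is a 1,3-dipolar cycloaddition of an azide to an alkyne.

Which bonds are new? Two bonds form, N4-C3 and N5-C1. In `C[n:4]1[cH:3][c:1](-c2ccc(Cl)cc2)[n:5][n:7]1` the methyl group stands on N4 and the chlorophenyl group on C1, and N4-N7, N7-N5 and C3-C1 remain as bonds of the new ring.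

The saddle point and the minima on both sides were optimised at B3LYP-D3(BJ)/def2-SVP in the gas phase. How high does the saddle point lie at that level, and what energy lies between the two sides? Unless the sentence names something else, read every energy as electronic energy at B3LYP-D3(BJ)/def2-SVP in the gas phase and every barrier as measured from the separated molecules. The calculation arrives at a 14.8 kcal/mol barrier at B3LYP-D3(BJ)/def2-SVP in the gas phase, in electronic energy, above the separated molecules. Between the two sides stands a reaction energy of -76.1 kcal/mol at B3LYP-D3(BJ)/def2-SVP in the gas phase, in electronic energy, between the separate, relaxed molecules of the two sides.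

What do the other levels give as single points, and what is the shift of each barrier? The first to ask is PBE0-D3(BJ)/def2-SVP, with the same basis set. Here the saddle point stands at a 14.5 kcal/mol barrier at PBE0-D3(BJ)/def2-SVP//B3LYP-D3(BJ)/def2-SVP in the gas phase, in electronic energy, above the separated molecules. The two sides are separated by a reaction energy of -85.8 kcal/mol at PBE0-D3(BJ)/def2-SVP//B3LYP-D3(BJ)/def2-SVP in the gas phase, in electronic energy, between the separate, relaxed molecules of the two sides. From B3LYP-D3(BJ)/def2-SVP to PBE0-D3(BJ)/def2-SVP//B3LYP-D3(BJ)/def2-SVP the barrier, counted from the separated molecules, moves by 0.3 kcal/mol: the two values count as about the same; both barriers are in electronic energy in the gas phase.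

Which values belong to a different functional? Next comes M06-2X/6-31G(d). This single point yields an 18.3 kcal/mol barrier at M06-2X/6-31G(d)//B3LYP-D3(BJ)/def2-SVP in the gas phase, in electronic energy, above the separated molecules. For the two sides it yields a reaction energy of -81.4 kcal/mol at M06-2X/6-31G(d)//B3LYP-D3(BJ)/def2-SVP in the gas phase, in electronic energy, between the separate, relaxed molecules of the two sides. From B3LYP-D3(BJ)/def2-SVP to M06-2X/6-31G(d)//B3LYP-D3(BJ)/def2-SVP the barrier, counted from the separated molecules, rises by 3.5 kcal/mol; both barriers are in electronic energy in the gas phase.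

And with another basis set under that functional? The level to ask is M06-2X/6-311+G(d,p). Its single point comes to a 20.0 kcal/mol barrier at M06-2X/6-311+G(d,p)//B3LYP-D3(BJ)/def2-SVP in the gas phase, in electronic energy, above the separated molecules. The two sides stand at a reaction energy of -75.6 kcal/mol at M06-2X/6-311+G(d,p)//B3LYP-D3(BJ)/def2-SVP in the gas phase, in electronic energy, between the separate, relaxed molecules of the two sides. From B3LYP-D3(BJ)/def2-SVP to M06-2X/6-311+G(d,p)//B3LYP-D3(BJ)/def2-SVP the barrier, counted from the separated molecules, rises by 5.2 kcal/mol; both barriers are in electronic energy in the gas phase.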